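Read as drawn, `[CH:6]#[N+:2][S-:8].CC(=O)O[C:9]1=[CH:4]CCC1>>CC(=O)O[C@:9]12CCC[C@H:4]1[S:8][N:2]=[CH:6]2` places an acetoxy group on C9, while C4, the other alkene carbon, carries one hydrogen and a ring methylene. The alkene belongs to a five-membered carbon ring. In the other partner, C6 carries one hydrogen and is triple-bonded to N2, which bears the formal positive charge, and S8 at the other end bears the formal negative charge. The two bonds that form are C6-C9 and S8-C4, and C9-C4 drops to a single bond while C6-N2 drops to a double bond.

As drawn, from left to right, this step is a 1,3-dipolar cycloaddition of a nitrile sulfide to an alkene.

The forecaster reasoned that this nitrile sulfide should be a very reactive dipole. The forecaster reasoned that the acetoxy group would polarise the alkene and leave C4 the electron-rich end. The forecaster judged that pairing the sulfur end with C4 would be electronically mismatched. C6 attaching to C9 was expected to build a quaternary carbon carrying the ester and to add resistance. The forecaster concluded that the barrier would be a balance between that reactivity and those two penalties. Two new sigma bonds would be made at the cost of one alkene pi bond and one weak pi bond of a charge-separated dipole, so the step should be exothermic.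

Barriers are counted from the separated molecules; unless something else is named they are given in electronic energy, in the gas phase, at ωB97M-V/def2-TZVP//B3LYP-D3(BJ)/def2-SVP. The calculation finds a barrier in electronic energy above the separated molecules at ωB97M-V/def2-TZVP//B3LYP-D3(BJ)/def2-SVP in the gas phase that comes to 8.8 kcal/mol. The blind forecast of 13.0 kcal/mol for the barrier in electronic energy above the separated molecules at ωB97M-V/def2-TZVP//B3LYP-D3(BJ)/def2-SVP in the gas phase was 4.2 kcal/mol too high.

Zero-point energy enters next, with a barrier in electronic energy with zero-point energy above the separated molecules at ωB97M-V/def2-TZVP//B3LYP-D3(BJ)/def2-SVP in the gas phase that comes to 10.0 kcal/mol. Enthalpy comes with a barrier in enthalpy above the separated molecules at ωB97M-V/def2-TZVP//B3LYP-D3(BJ)/def2-SVP in the gas phase that comes to 9.1 kcal/mol. Passing to free energy brings a barrier in free energy (harmonic, 1 atm) above the separated molecules at ωB97M-V/def2-TZVP//B3LYP-D3(BJ)/def2-SVP in the gas phase that comes to 22.0 kcal/mol. With the low modes after Grimme, the step has a barrier in free energy (low modes after Grimme, 1 atm) above the separated molecules at ωB97M-V/def2-TZVP//B3LYP-D3(BJ)/def2-SVP in the gas phase that comes to 21.9 kcal/mol. The standard state of a free energy names the reference at which every species is counted: for a dissolved species a molar concentration, for a gas a pressure. On the molar reference, the harmonic treatment yields a barrier in free energy (harmonic, 1 M) above the separated molecules at ωB97M-V/def2-TZVP//B3LYP-D3(BJ)/def2-SVP in the gas phase that comes to 20.1 kcal/mol. The Grimme treatment on that reference yields a barrier in free energy (low modes after Grimme, 1 M) above the separated molecules at ωB97M-V/def2-TZVP//B3LYP-D3(BJ)/def2-SVP in the gas phase that comes to 20.0 kcal/mol.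

All of these count from the separated molecules. The two partners also form a complex at the reactant end of the path, and that minimum is a starting point of its own. Counted from there, the saddle point stands at a barrier in electronic energy above the complex of the two partners at ωB97M-V/def2-TZVP//B3LYP-D3(BJ)/def2-SVP in the gas phase that comes to 19.5 kcal/mol. The same zero carries a barrier in free energy (low modes after Grimme, 1 atm) above the complex of the two partners at ωB97M-V/def2-TZVP//B3LYP-D3(BJ)/def2-SVP in the gas phase that comes to 21.0 kcal/mol. Now the distance between the two zeros. Counted from the complex of the two partners the barrier in electronic energy at B3LYP-D3(BJ)/def2-SVP in the gas phase is 12.3 kcal/mol higher than counted from the separated molecules. Keep basis-set superposition in mind: with a double-zeta basis, partners that sit close use each other's basis functions, so the complex and the saddle point both come out a few kcal/mol too low relative to the separated molecules.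

What remains is where the step leads. The step shows a reaction energy in electronic energy between the minima at the two ends of the path at ωB97M-V/def2-TZVP//B3LYP-D3(BJ)/def2-SVP in the gas phase that comes to -45.0 kcal/mol. The same minima show a reaction energy in electronic energy between the minima at the two ends of the path at B3LYP-D3(BJ)/def2-SVP in the gas phase that comes to -35.4 kcal/mol. The two sides have a reaction energy in electronic energy between the separate, relaxed molecules of the two sides at ωB97M-V/def2-TZVP//B3LYP-D3(BJ)/def2-SVP in the gas phase that comes to -55.7 kcal/mol. The blind forecast of -46.0 kcal/mol for the reaction energy in electronic energy between the separate, relaxed molecules of the two sides at ωB97M-V/def2-TZVP//B3LYP-D3(BJ)/def2-SVP in the gas phase was 9.7 kcal/mol too high.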